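Two bonds have to be made and one double bond given up in `[CH:2]#[N+:8][CH2-:5].CC(C)C(=O)[CH:1]=[CH2:9]>>CC(C)C(=O)[C@@H:1]1[CH2:5][N:8]=[CH:2][CH2:9]1`: C2-C9 and C5-C1 form, and C9-C1 drops to a single bond. As drawn, from left to right, this step is a 1,3-dipolar cycloaddition of a nitrile ylide to an alkene.

What is the first partner? It is a chain of three heavy atoms, C2, N8 and C5. C2 is a carbon bearing one hydrogen, joined by a triple bond to N8. N8 carries the formal positive charge and is joined by a single bond to C5, a methylene carbon with the formal negative charge. Both ends of the chain are carbons, and each of them receives a new bond.

What is the second partner? It is a ketone with an isopropyl group on one side of the carbonyl carbon and a vinyl group on the other. Its two alkene carbons are the reacting atoms: C1 bears one hydrogen and the carbonyl carbon, and C9 is the methylene end with two hydrogens. The isopropyl group and the carbonyl oxygen stand apart from every bond that changes.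

Which atom meets which? C9, the methylene end of the alkene, meets C2, the hydrogen-bearing end of the ylide. C1, which holds the acyl group, meets C5, the methylene end of the ylide.

What is new in the product? A five-membered ring of C1, C5, N8, C2 and C9 is new, and the formal charges are gone. The ring holds a carbon-nitrogen double bond where the ylide has its triple bond, and C1, a stereocentre as drawn, bears the acyl group outside the ring.

Electronic energies in the gas phase, barriers from the complex of the two partners; both levels on geometries from B3LYP-D3(BJ)/def2-SVP. From the separated molecules this step's barrier at M06-2X/def2-TZVP reads -1.1 kcal/mol: the minus sign means that the saddle point lies below them; they first bind to a complex 4.5 kcal/mol below them, and from that complex the barriers here are counted.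

3.4 kcal/mol at M06-2X/def2-TZVP, 3.4 kcal/mol at ωB97M-V/def2-TZVP: this step's barrier moves by 0.0 kcal/mol between the two. The 193 steps of its class computed alike show 0.0 kcal/mol in the median for that change, eight of ten between -0.3 kcal/mol and +0.5 kcal/mol: this step lies inside that span. A small median move, 0.0 kcal/mol: what counts on a next step of this class computed alike is the allowance, 0.5 kcal/mol around the barrier at M06-2X/def2-TZVP with the median added: it held in eight of ten or more of these steps. For this step too the sum came within the allowance: 3.4 kcal/mol, 0.0 kcal/mol from its barrier at ωB97M-V/def2-TZVP; with nothing added the two barriers lie 0.0 kcal/mol apart; this step is itself among the 193 steps counted.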